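`N=C1OC[CH2:1][O:3]1`

Start with what has to be made and broken at C1, H1a, H1b and O3, as drawn: `N=C1OC[CH2:1][O:3]1>>[H][H].[H]/N=C1\OC[C-:1]=[O+:3]1`. A hydrogen-hydrogen bond forms, two carbon-hydrogen bonds break and a carbon-oxygen single bond becomes a double bond: this pattern the step shares with the other members of its class, steps that start from one molecule, all from two public data sets, all recomputed at one level. For the class it counts which bonds change and which of them share an atom, nothing else in the molecule; no member has more than 8 non-hydrogen atoms.

H1a-H1b is the new bond, and C1-H1a and C1-H1b are the two bonds that break in the same step. The reactant is one small molecule, a five-membered ring of three carbons and two oxygens. One ring carbon lies between the two oxygens and carries a double bond to a nitrogen, and that nitrogen bears one hydrogen. The other two ring carbons are methylene groups joined to each other, each bonded to one ring oxygen. C1 is one of these methylene carbons, and H1a and H1b are its two hydrogens. O3 is the ring oxygen on C1, and it is also bonded to the carbon bearing the imino group. At the saddle point H1a, H1b and C1 form a three-membered ring, and O3 lies outside it. Two products are drawn. One is the hydrogen molecule, made of H1a and H1b alone. In the other, O3-C1 rises to a double bond; C1 bears no hydrogen and a formal negative charge, and O3 bears a formal positive charge.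

Both barriers count from the minimum at the reactant end of the path, at B3LYP-D3(BJ)/def2-SVP in the gas phase, with geometries and harmonic frequencies of that level; in this class one molecule passes through the saddle point. Vibrations keep half a quantum each even at absolute zero: the zero-point energy; its change on the way to the saddle point goes into the barrier. This step's barrier is 89.0 kcal/mol in electronic energy and 82.4 kcal/mol with zero-point energy: a correction of -6.6 kcal/mol. Among 64 steps of this class the correction runs from -7.0 kcal/mol to -6.3 kcal/mol in four cases of five, with -6.6 kcal/mol as its median; the step told here lies inside that range. With only the electronic barrier of a further step in hand: take off 6.6 kcal/mol, keep 0.4 kcal/mol as margin; at least four of five counted steps lay inside. On this step the rule predicts 82.4 kcal/mol, the calculation finds 82.4 kcal/mol, 0.0 kcal/mol away, inside the margin.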